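Notes to self on the methyl shift in `[H]/N=C(\C)[N:3](C)[O:4][CH3:5]`, going to `[H]/N=C(\C)[N+](C)(C)[O-]`.

The forecaster thought at once of a methyl group sliding from oxygen to the neighbouring nitrogen. The drawing says this much: C5 is bonded to O4, O4 is bonded to N3, and N3 also carries a methyl group and the amidine carbon. In the product N3 has four substituents and a formal positive charge, and O4 has a formal negative charge. C5-N3 forms. C5-O4 breaks. Labelled, the step is `[H]/N=C(\C)[N:3](C)[O:4][CH3:5]>>[H]/N=C(\C)[N+:3](C)([O-:4])[CH3:5]`.

Now the reasoning of the forecast, kept brief. The forecaster pictured a three-centre arrangement in which C5 would bind N3 and O4 at once. It reasoned that the lone pair on N3 would attack the methyl carbon, and that O4 would take the electron pair of the breaking bond. The forecaster argued that the amidine carbon would tie up the lone pair on N3, so that nitrogen should be a weaker nucleophile than a plain amine. The forecaster judged that a charge-separated product should lie above a neutral reactant when no medium surrounds it. It reasoned that a climb of that kind through a tight three-centre saddle point should cost a great deal of energy. The methyl carbon was expected to flatten on the way. For the geometry, the forecaster assumed that the short distance between N3 and O4 would keep both partial bonds to C5 stretched. The forming bond was expected to be the shorter of the two. The forecaster concluded that the saddle point should look like the product and would therefore be late.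

On to the calculation, geometry to start with. For reference, the optimised reactant has C5-O4 measuring 1.41 Å at the reactant end of the path, and the optimised product has C5-N3 measuring 1.50 Å at the product end of the path. The saddle point has a single imaginary frequency of 916i cm-1. The new bond there appears as C5-N3 measuring 1.79 Å at the transition state. The forecast of 1.92 Å for C5-N3 was 0.13 Å too long, which counts as a hit. The old bond comes next, as C5-O4 measuring 1.87 Å. As for that distance, the forecast of 2.02 Å for C5-O4 was 0.15 Å too long, which counts as a hit.

Next question: how high is the saddle point? A note on conventions so I can reread this later: barriers are counted from the minimum at the reactant end of the path; unless something else is named they are given in electronic energy, in the gas phase, at ωB97M-V/def2-TZVP//B3LYP-D3(BJ)/def2-SVP. The end points are separated by a reaction energy in electronic energy between the minima at the two ends of the path at ωB97M-V/def2-TZVP//B3LYP-D3(BJ)/def2-SVP in the gas phase that comes to 18.3 kcal/mol. The climb itself comes out as a barrier of 75.3 kcal/mol in electronic energy above the minimum at the reactant end of the path at ωB97M-V/def2-TZVP//B3LYP-D3(BJ)/def2-SVP in the gas phase. The blind forecast of 52.0 kcal/mol for the barrier in electronic energy above the minimum at the reactant end of the path at ωB97M-V/def2-TZVP//B3LYP-D3(BJ)/def2-SVP in the gas phase was 23.3 kcal/mol too low.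

Then the electronic side of the saddle point. Definitions: the charges are IAO charges and the bond orders are of Wiberg's kind, in the IAO basis, at B3LYP-D3(BJ)/def2-SVP. The oxygen carries -0.31 e on O4 at the reactant end of the path and -0.56 e on O4 at the transition state. The nitrogen has -0.04 e on N3 at the reactant end of the path and 0.08 e on N3 at the transition state. The migrating carbon shows -0.16 e on C5 at the reactant end of the path and -0.14 e on C5 at the transition state. The partial bonds are C5-N3 with a bond order of 0.50 and C5-O4 with a bond order of 0.40. In the motion across the top, of the stretching of the two forming and breaking bonds in the imaginary mode, C5-N3 makes up 53%. Also worth writing down: along the path the bonds change in one stage.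

Last question: where on the way from reactant to product does the saddle point stand? Bond by bond, C5-N3 stands at 53% of its change in bond order at the transition state, and C5-O4 stands at 63% of its change in bond order. On average the two forming and breaking bonds stand at 58% of their change in bond order. On the position, the blind forecast that the transition state would be late does not hold: the transition state is central.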